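The two paths start from the same pair of structures, `[CH2:3]=[N+:8]=[N-:6]` and `CC(C)[C:9]1=[CH:4]CCC1`, and they differ in one thing: which atom of the chain goes to which carbon of the ring. The chain runs from the methylene carbon C3 through the central nitrogen N8 to the terminal nitrogen N6. The ring molecule is a five-membered carbocycle with a double bond between C9 and C4. C9 carries the isopropyl group and has no hydrogen, while C4 carries one hydrogen. The two ends of the chain, C3 and N6, are the atoms that bond to the ring, and two pairings are open to them.

The isopropyl-bearing carbon at carbon path is drawn as `[CH2:3]=[N+:8]=[N-:6].CC(C)[C:9]1=[CH:4]CCC1>>CC(C)[C@@:9]12CCC[C@@H:4]1[N:6]=[N:8][CH2:3]2`. Here C3-C9 and N6-C4 form, and the isopropyl-bearing carbon ends up bonded to the methylene carbon. The isopropyl-bearing carbon at nitrogen path is drawn as `[CH2:3]=[N+:8]=[N-:6].CC(C)[C:9]1=[CH:4]CCC1>>CC(C)[C@:9]12CCC[C@H:4]1[CH2:3][N:8]=[N:6]2`. Here C3-C4 and N6-C9 form, and the isopropyl-bearing carbon ends up bonded to nitrogen. In each path two bonds form, C3-N8 drops to a single bond, and the double bond between C9 and C4 drops to a single bond. Each product holds a new five-membered ring of C3, N8, N6, C4 and C9, and that ring shares the bond between C9 and C4 with the old carbocycle.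

Three questions are open. How far has each new bond come at each transition state? How high is each barrier? Can the two paths be told apart at all? In what follows, by bond order is meant the Wiberg bond order in the IAO basis, at B3LYP-D3(BJ)/def2-SVP.

Take the isopropyl-bearing carbon at carbon path. At its transition state the reacting atoms form a ring of five atoms. In the calculation, C3-C9 has covered 34% of the way to its product bond order at the transition state of the isopropyl-bearing carbon at carbon path, and N6-C4 has covered 30% of the way to its product bond order. For the pair, the figure comes to this: on average the two forming bonds stand at 32% of their change in bond order.

Now the crossed pairing, the isopropyl-bearing carbon at nitrogen path. Its reacting atoms also form a ring of five atoms at the transition state. Here C3-C4 has covered 34% of the way to its product bond order at the transition state of the isopropyl-bearing carbon at nitrogen path, and N6-C9 has covered 27% of the way to its product bond order. On average the two forming bonds stand at 31% of their change in bond order.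

Next comes the height of the two barriers. Energies are given in electronic energy at ωB97M-V/def2-TZVP//B3LYP-D3(BJ)/def2-SVP in the gas phase and a barrier is counted from the separated molecules, unless something else is named. For the two paths, the barrier in electronic energy above the separated molecules at ωB97M-V/def2-TZVP//B3LYP-D3(BJ)/def2-SVP in the gas phase on the isopropyl-bearing carbon at nitrogen path, 18.2 kcal/mol, and that on the isopropyl-bearing carbon at carbon path, 19.1 kcal/mol, are about the same. Written as a single gap, the barrier in electronic energy above the separated molecules at ωB97M-V/def2-TZVP//B3LYP-D3(BJ)/def2-SVP in the gas phase of the isopropyl-bearing carbon at carbon path and that of the isopropyl-bearing carbon at nitrogen path lie 0.9 kcal/mol apart, which counts as about the same. The isopropyl-bearing carbon at nitrogen path and the isopropyl-bearing carbon at carbon path lie too close to name a winner.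

What, then, separates the two transition states in the making of their bonds? Set side by side, the mean share of their change in bond order that the two forming bonds have made at the transition state of the isopropyl-bearing carbon at nitrogen path, 31%, and that at the transition state of the isopropyl-bearing carbon at carbon path, 32%, are about the same. Within one path, C3-C9 and N6-C4 are about equally far along at the transition state of the isopropyl-bearing carbon at carbon path. The calculation assigns a synchronicity of 0.93 at the transition state of the isopropyl-bearing carbon at carbon path, and beside it stands a synchronicity of 0.88 at the transition state of the isopropyl-bearing carbon at nitrogen path.

Where do the saddle points stand along the way from reactants to products? On this question, the transition state is early in both paths.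

The two products are isomers with different atoms bonded to C9, and their energies can be compared as well. For the two sides of each reaction, the reaction energy in electronic energy between the separate, relaxed molecules of the two sides at ωB97M-V/def2-TZVP//B3LYP-D3(BJ)/def2-SVP in the gas phase on the isopropyl-bearing carbon at carbon path, -39.6 kcal/mol, is higher than that on the isopropyl-bearing carbon at nitrogen path, -41.9 kcal/mol.

One further comparison of the two barriers remains, with the energies taken at the level of the geometries: the barrier in electronic energy above the separated molecules at B3LYP-D3(BJ)/def2-SVP in the gas phase on the isopropyl-bearing carbon at carbon path, 15.3 kcal/mol, is higher than that on the isopropyl-bearing carbon at nitrogen path, 13.9 kcal/mol.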